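`[CH:6]#[N+:2][CH2-:4].O=C1OC[CH:7]=[CH:3]1`

Two new bonds have to form, C6-C7 and C4-C3, and C7-C3 drops to a single bond. We write the reaction up in full: `[CH:6]#[N+:2][CH2-:4].O=C1OC[CH:7]=[CH:3]1>>O=C1OC[C@H:7]2[CH:6]=[N:2][CH2:4][C@@H:3]12`. The step drawn here, read from left to right, is a 1,3-dipolar cycloaddition of a nitrile ylide to an alkene.

Let us read the left side slowly. In `[CH:6]#[N+:2][CH2-:4]` a chain of three atoms runs from C6 through N2 to C4. C6 carries one hydrogen and a triple bond to N2, N2 carries the formal positive charge, and C4 is a methylene end with the formal negative charge. The partner `O=C1OC[CH:7]=[CH:3]1` is a five-membered ring with one ring oxygen and a carbonyl group. Its alkene carbons are C7 and C3: C3 stands next to the carbonyl carbon, and C7 stands next to the ring methylene group, which is bonded to the ring oxygen. The drawing joins C6 to C7 and C4 to C3.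

Now the right side, `O=C1OC[C@H:7]2[CH:6]=[N:2][CH2:4][C@@H:3]12`. C6 has a double bond to N2, C4 is a methylene group between N2 and C3, and the formal charges are gone. The product holds two five-membered rings that share one bond. C7 and C3 are the two shared carbons, each with one hydrogen and each drawn as a stereocentre.

We fix our terms, and then we walk along the path. Unless something else is named, barriers are counted from the complex of the two partners and given in electronic energy, in the gas phase, at B3LYP-D3(BJ)/def2-SVP. By bond order is meant the Wiberg bond order in the IAO basis, by charge the IAO charge.

Let us look at the atom pairs C6 with C7 and C4 with C3. 25% of the way along the stretch of the path in which the bonds change, the electronic energy at B3LYP-D3(BJ)/def2-SVP in the gas phase lies 6.5 kcal/mol above the complex of the two partners; C6-C7 measures 2.45 Å (bond order 0.18), C4-C3 measures 2.65 Å (0.11).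

Where does the transition state lie on this stretch? 35% of the stretch of the path in which the bonds change lies before the transition state.

How high is that transition state? The calculation gives a barrier of 7.5 kcal/mol in electronic energy above the complex of the two partners at B3LYP-D3(BJ)/def2-SVP in the gas phase. Beside it stands a barrier of 8.8 kcal/mol in electronic energy above the complex of the two partners at ωB97M-V/def2-TZVP//B3LYP-D3(BJ)/def2-SVP in the gas phase.

How far have the two forming bonds come there, by bond order? The two forming bonds have made 25% of their change in bond order at the transition state, on average: by that measure (under 40% early, over 60% late) it is early; where it lies on the way, in per cent of the stretch, is another measure.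

The path has a single stage. We go on along the path and look again at C6-C7 and C4-C3. 98% of the way along the stretch of the path in which the bonds change, the electronic energy at B3LYP-D3(BJ)/def2-SVP in the gas phase lies 49.8 kcal/mol below the complex of the two partners; C6-C7 measures 1.57 Å (bond order 0.96), C4-C3 measures 1.78 Å (0.88). At 98% of that stretch the path is not yet at its end: the energy there lies 11.0 kcal/mol above the minimum at the product end of the path. The step has a reaction energy that comes to -60.8 kcal/mol in electronic energy between the minima at the two ends of the path at B3LYP-D3(BJ)/def2-SVP in the gas phase. This step's reaction energy is better taken from ωB97M-V/def2-TZVP, which on the same geometries gives -67.8 kcal/mol.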